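I start with the drawing: `N#CC[C@H:8]1[CH2:9][C:1](c2ccccc2)=[N:5]1>>N#CC/[CH:8]=[N:5]/[C:1](c1ccccc1)=[CH2:9]`. C8 carries the cyanomethyl group and one hydrogen. C9 is a bare methylene between C8 and C1. C1 carries the phenyl group and is double-bonded to N5. N5 is single-bonded to C8. The drawn reactant holds a four-membered ring. Now the right side. C9-C8 breaks. C9-C1 rises to a double bond. N5-C8 rises to a double bond. C1-N5 drops to a single bond. The phenyl group stays on C1, and the cyanomethyl group stays on C8. So one bond breaks and three others change their order.

As drawn, from left to right, this step is a four-electron ring opening of a 1-azetine.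

How high is the saddle point of this step? How far does that number differ from one level to another? And what is the reaction energy at each level? I fix the ground first. The level is B3LYP-D3(BJ)/def2-SVP in the gas phase and the energies are given in electronic energy, unless something else is named; a barrier is counted from the reactant at its lowest located minimum. The saddle point and the minima on both sides were optimised at B3LYP-D3(BJ)/def2-SVP, and each other level is a single point on those structures.

I want the shifts before the barriers themselves. I take one functional after another, and I begin with the level that carries the name of the geometry's own. Going from B3LYP-D3(BJ)/def2-SVP to B3LYP/6-31G(d)//B3LYP-D3(BJ)/def2-SVP, in electronic energy in the gas phase, moves the barrier, counted from the reactant at its lowest located minimum, by 0.8 kcal/mol, which counts as about the same. Now a new name on that same basis set. Going from B3LYP-D3(BJ)/def2-SVP to M06-2X/6-31G(d)//B3LYP-D3(BJ)/def2-SVP, in electronic energy in the gas phase, raises the barrier, counted from the reactant at its lowest located minimum, by 4.3 kcal/mol. Next I change the name again and return to the basis set of the geometry's own level. Going from B3LYP-D3(BJ)/def2-SVP to PBE0-D3(BJ)/def2-SVP//B3LYP-D3(BJ)/def2-SVP, in electronic energy in the gas phase, raises the barrier, counted from the reactant at its lowest located minimum, by 3.1 kcal/mol. One name remains, and it comes with two basis sets. Going from B3LYP-D3(BJ)/def2-SVP to ωB97X-D/6-311+G(d,p)//B3LYP-D3(BJ)/def2-SVP, in electronic energy in the gas phase, raises the barrier, counted from the reactant at its lowest located minimum, by 4.3 kcal/mol. I turn to its second basis set. Going from B3LYP-D3(BJ)/def2-SVP to ωB97X-D/def2-SVP//B3LYP-D3(BJ)/def2-SVP, in electronic energy in the gas phase, raises the barrier, counted from the reactant at its lowest located minimum, by 5.2 kcal/mol.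

Those are the shifts. Now the barriers themselves, in the same order. On the geometries optimised at B3LYP-D3(BJ)/def2-SVP, the saddle point's and those of the minima on both sides, the barrier in electronic energy above the reactant at its lowest located minimum in the gas phase comes to 34.2 kcal/mol at B3LYP-D3(BJ)/def2-SVP, 35.0 kcal/mol at B3LYP/6-31G(d), 38.5 kcal/mol at M06-2X/6-31G(d), 37.3 kcal/mol at PBE0-D3(BJ)/def2-SVP, 38.5 kcal/mol at ωB97X-D/6-311+G(d,p) and 39.4 kcal/mol at ωB97X-D/def2-SVP.

What remains is the reaction energy, taken between the two relaxed sides. I begin with a -1.1 kcal/mol reaction energy in electronic energy between the separate, relaxed molecules of the two sides at B3LYP-D3(BJ)/def2-SVP in the gas phase. Next I note a 0.5 kcal/mol reaction energy in electronic energy between the separate, relaxed molecules of the two sides at B3LYP/6-31G(d)//B3LYP-D3(BJ)/def2-SVP in the gas phase. The sequence continues with a 3.1 kcal/mol reaction energy in electronic energy between the separate, relaxed molecules of the two sides at M06-2X/6-31G(d)//B3LYP-D3(BJ)/def2-SVP in the gas phase. After it stands a 4.3 kcal/mol reaction energy in electronic energy between the separate, relaxed molecules of the two sides at PBE0-D3(BJ)/def2-SVP//B3LYP-D3(BJ)/def2-SVP in the gas phase. Then I have a 4.1 kcal/mol reaction energy in electronic energy between the separate, relaxed molecules of the two sides at ωB97X-D/6-311+G(d,p)//B3LYP-D3(BJ)/def2-SVP in the gas phase. I end on a 4.4 kcal/mol reaction energy in electronic energy between the separate, relaxed molecules of the two sides at ωB97X-D/def2-SVP//B3LYP-D3(BJ)/def2-SVP in the gas phase.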